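Question: what do the four rival paths from the diene `Cl/[CH:1]=[CH:7]/[CH:4]=[CH2:3]` and the aldehyde `c1cc(C[CH:8]=[O:2])ccn1` look like at their transition states, and what barrier does each path have?

The bonds change in a ring of six atoms: the four carbons C1, C7, C4 and C3 of the diene and the carbonyl pair C8 and O2. The chlorine stands on C1, and C8 carries a methylene group that links it to the pyridine ring. The ring can close in two ways. The meta paths join C3 to C8 and C1 to O2, as in `Cl/[CH:1]=[CH:7]/[CH:4]=[CH2:3].c1cc(C[CH:8]=[O:2])ccn1>>Cl[C@@H:1]1[CH:7]=[CH:4][CH2:3][C@@H:8](Cc2ccncc2)[O:2]1`: C3-C8 and C1-O2 form, and chlorine and oxygen end up on the same ring carbon. The ortho paths swap the partners, as in `Cl/[CH:1]=[CH:7]/[CH:4]=[CH2:3].c1cc(C[CH:8]=[O:2])ccn1>>Cl[C@H:1]1[CH:7]=[CH:4][CH2:3][O:2][C@@H:8]1Cc1ccncc1`: C1-C8 and C3-O2 form, and the carbons bearing the chlorine and the methylene group end up as neighbours in the ring. On all four paths C4-C7 rises to a double bond, while C1-C7, C3-C4 and C8-O2 each drop to a single bond. Each way of closing the ring comes in two forms, exo and endo, with the same new bonds; the drawn products of a pair differ in configuration at C1.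

Bond orders are Wiberg bond orders in the IAO basis, at B3LYP-D3(BJ)/def2-SVP. How far has each new bond come at each transition state? How high is each barrier, and can one path be named among the four?

Start with a meta closure: the saddle point shows 2.00 Å for C3-C8 and 2.08 Å for C1-O2 at the transition state of the exo meta path. By bond order, C3-C8 stands at 50% of its change in bond order, and C1-O2 stands at 30% of its change in bond order. For the energies, unless something else is named, barriers are counted from the separated molecules and given in electronic energy, in the gas phase, at ωB97M-V/def2-TZVP//B3LYP-D3(BJ)/def2-SVP. This saddle point comes with a barrier on the exo meta path of 22.6 kcal/mol in electronic energy above the separated molecules at ωB97M-V/def2-TZVP//B3LYP-D3(BJ)/def2-SVP in the gas phase.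

Next an ortho closure: the optimised structure has 2.09 Å for C1-C8 and 1.99 Å for C3-O2 at the transition state of the exo ortho path. In bond order, C1-C8 stands at 45% of its change in bond order, and C3-O2 stands at 39% of its change in bond order. Here the calculation finds a barrier on the exo ortho path of 23.6 kcal/mol in electronic energy above the separated molecules at ωB97M-V/def2-TZVP//B3LYP-D3(BJ)/def2-SVP in the gas phase.

The other meta closure has 1.93 Å for C3-C8 and 2.15 Å for C1-O2 at the transition state of the endo meta path. Along the bond orders, C3-C8 stands at 53% of its change in bond order, and C1-O2 stands at 26% of its change in bond order. This structure stands at a barrier on the endo meta path of 21.9 kcal/mol in electronic energy above the separated molecules at ωB97M-V/def2-TZVP//B3LYP-D3(BJ)/def2-SVP in the gas phase.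

The other ortho closure has 2.08 Å for C1-C8 and 1.99 Å for C3-O2 at the transition state of the endo ortho path. In bond order, C1-C8 stands at 46% of its change in bond order, and C3-O2 stands at 39% of its change in bond order. This path comes to a barrier on the endo ortho path of 23.1 kcal/mol in electronic energy above the separated molecules at ωB97M-V/def2-TZVP//B3LYP-D3(BJ)/def2-SVP in the gas phase.

Now the verdict. Over all four paths the calculation spans a range of 1.7 kcal/mol between the lowest and the highest value of the barrier in electronic energy above the separated molecules at ωB97M-V/def2-TZVP//B3LYP-D3(BJ)/def2-SVP in the gas phase in the series. Set side by side, the barrier in electronic energy above the separated molecules at ωB97M-V/def2-TZVP//B3LYP-D3(BJ)/def2-SVP in the gas phase of the endo meta path and that of the exo meta path lie 0.7 kcal/mol apart, which counts as about the same. The endo meta path and the exo meta path lie too close to name a winner.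

What of the remaining pairs? Within the endo pair, the barrier in electronic energy above the separated molecules at ωB97M-V/def2-TZVP//B3LYP-D3(BJ)/def2-SVP in the gas phase on the endo ortho path, 23.1 kcal/mol, is higher than that on the endo meta path, 21.9 kcal/mol. Within the exo pair, the barrier in electronic energy above the separated molecules at ωB97M-V/def2-TZVP//B3LYP-D3(BJ)/def2-SVP in the gas phase on the exo ortho path, 23.6 kcal/mol, and that on the exo meta path, 22.6 kcal/mol, are about the same.

Which new bond has come further on the meta paths? C3-C8 is further along than C1-O2 at the transition state of the exo meta path, and at the transition state of the endo meta path, C3-C8 is further along than C1-O2.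

Where on the way to the products do the saddle points stand? The transition state of the exo meta path is early, and the transition state of the endo meta path is early. For the ortho closures, the transition state of the exo ortho path is central, and the transition state of the endo ortho path is central.

Last come the products. In rising order of the reaction energy in electronic energy between the separate, relaxed molecules of the two sides at ωB97M-V/def2-TZVP//B3LYP-D3(BJ)/def2-SVP in the gas phase: the exo meta path, -34.2 kcal/mol; the exo ortho path, -30.7 kcal/mol, and the endo meta path, -30.2 kcal/mol, and the endo ortho path, -29.8 kcal/mol, about the same.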